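The bonds at stake in `C[N:3]([C:2](c1ccc([N+](=O)[O-])cc1)=[O:9])[SiH:6](C)C>>C/[N:3]=[C:2](\c1ccc([N+](=O)[O-])cc1)[O:9][SiH:6](C)C`: Si6-O9 has to form and Si6-N3 has to break. Note to self: those are the two bonds that appear or vanish. The other two changes sit on the carbon that joins N3 and O9: N3-C2 rises to a double bond and C2-O9 drops to a single bond.

Go through the left side atom by atom. N3 carries three groups: a methyl group, C2 and Si6. C2 carries the aromatic ring, N3 and O9, with O9 as a carbonyl oxygen, so this is a silylated amide. O9 has one neighbour, C2. Si6 has four substituents: one hydrogen, two methyl groups and N3. The aromatic ring is a six-membered benzene ring with a nitro group para to C2.

Now the right side, same atoms, different connections. N3 has two neighbours, its methyl group and C2. O9 also has two, C2 and Si6. C2 still has three neighbours, and the double bond now goes to N3. Si6 again has four substituents, with O9 in the place of N3. Nothing leaves the molecule, and the two sides are isomers. N3 and O9 are both attached to C2, so Si6 crosses from one end of that three-atom unit to the other. No hydrogen changes place, and the nitro group stays as drawn.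

Next question: how high is the barrier for this shift of Si6?

No structure was relaxed in a solvent: each number there rests on single points at the gas-phase geometries and is set against the gas phase; energies are electronic, at B3LYP-D3(BJ)/def2-SVP, the barrier counted from the minimum at the reactant end of the path; 0.5 kcal/mol or less counts as about the same. In the calculation, the transfer of Si6 from N3 to O9 has a barrier of 15.1 kcal/mol in the gas phase. Si6 keeps its hydrogen and both methyl groups on either side of the step. With the conductor-like model, acetonitrile raises the barrier by 0.8 kcal/mol; toluene raises it by 0.5 kcal/mol: the second counts as about the same as in the gas phase. C2 keeps its bond to the aromatic ring on both sides as drawn. With SMD, acetonitrile raises the barrier by 0.3 kcal/mol; toluene raises it by 0.3 kcal/mol: both count as about the same as in the gas phase. The conductor-like model and SMD lie within 0.5 kcal/mol of each other in the barrier, for each solvent. Charges are IAO charges. The labelled atoms are, as drawn, the carbonyl carbon C2, the nitrogen N3, the oxygen O9 and the silicon Si6; at them Si6-O9 forms, Si6-N3 breaks, N3-C2 rises to a double bond and C2-O9 drops to a single bond. Signs aside, the labelled atoms bear about as much charge at the transition state as at the reactant end of the path. In every 100 steps computed alike whose labelled atoms bear about as much charge, signs aside, at the transition state, acetonitrile in the conductor-like model lowers the barrier in 46, raises it in 18 and leaves it about the same in 36: this step belongs to the 18 with the higher barrier; in SMD acetonitrile leaves this step's barrier about the same.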